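`C[Si](C)(C)[CH:3]=[N+:5]=[N-:4].COC(=O)C[C:1]#[CH:9]`

I start with what is drawn. A trimethylsilyl group sits on the diazo carbon C3. That carbon also carries one hydrogen. On the alkyne, C9 is the terminal carbon and bears a hydrogen, while C1 carries a methylene group that leads to a methyl ester. The step as drawn is `C[Si](C)(C)[CH:3]=[N+:5]=[N-:4].COC(=O)C[C:1]#[CH:9]>>COC(=O)C[C:1]1=[CH:9][C@H:3]([Si](C)(C)C)[N:5]=[N:4]1`. C3-C9 forms and N4-C1 forms, so a five-membered ring closes. C3-N5 drops to a single bond. The ring keeps one double bond between C1 and C9 and another between N4 and N5.

The step drawn here, read from left to right, is a 1,3-dipolar cycloaddition of a diazo compound to an alkyne.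

Now the structures alone. The forecaster reasoned that the ester would pull only weakly through one methylene. It thought the alkyne would behave like an unactivated terminal alkyne. The forecaster expected a barrier above that of an electron-poor alkyne. The forecaster reasoned that two new sigma bonds would replace two pi bonds. It thought the ring double bond conjugated to the azo unit would add stabilization. The forecaster concluded that the product would lie below the separated reactants.

I need a frame for the energies. The setting, unless another is named: electronic energy, ωB97M-V/def2-TZVP//B3LYP-D3(BJ)/def2-SVP, the gas phase, with a barrier measured from the separated molecules. The calculation assigns the saddle point a barrier that comes to 15.4 kcal/mol in electronic energy above the separated molecules at ωB97M-V/def2-TZVP//B3LYP-D3(BJ)/def2-SVP in the gas phase. The blind forecast of 17.0 kcal/mol for the barrier in electronic energy above the separated molecules at ωB97M-V/def2-TZVP//B3LYP-D3(BJ)/def2-SVP in the gas phase proved 1.6 kcal/mol too high, which counts as a hit.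

I go through the kinds of energy in turn. Zero-point energy comes next, and I arrive at a barrier that comes to 16.7 kcal/mol in electronic energy with zero-point energy above the separated molecules at ωB97M-V/def2-TZVP//B3LYP-D3(BJ)/def2-SVP in the gas phase. At B3LYP-D3(BJ)/def2-SVP in the gas phase, electronic energy with zero-point energy in place of electronic energy raises the barrier, counted from the separated molecules, by 1.3 kcal/mol.

The enthalpy of activation is the heat content of the saddle point minus the heat content of the starting molecules. Here I get a barrier that comes to 16.0 kcal/mol in enthalpy above the separated molecules at ωB97M-V/def2-TZVP//B3LYP-D3(BJ)/def2-SVP in the gas phase. At B3LYP-D3(BJ)/def2-SVP in the gas phase, enthalpy in place of electronic energy moves the barrier, counted from the separated molecules, by 0.6 kcal/mol: the two values count as about the same.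

Now free energy. The harmonic treatment brings a barrier that comes to 30.4 kcal/mol in free energy (harmonic, 1 atm) above the separated molecules at ωB97M-V/def2-TZVP//B3LYP-D3(BJ)/def2-SVP in the gas phase. Treating the low modes separately, I note a barrier that comes to 31.0 kcal/mol in free energy (low modes after Grimme, 1 atm) above the separated molecules at ωB97M-V/def2-TZVP//B3LYP-D3(BJ)/def2-SVP in the gas phase.

The standard state is the last choice. The harmonic treatment now yields a barrier that comes to 28.5 kcal/mol in free energy (harmonic, 1 M) above the separated molecules at ωB97M-V/def2-TZVP//B3LYP-D3(BJ)/def2-SVP in the gas phase. Its low-mode partner stands at a barrier that comes to 29.1 kcal/mol in free energy (low modes after Grimme, 1 M) above the separated molecules at ωB97M-V/def2-TZVP//B3LYP-D3(BJ)/def2-SVP in the gas phase.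

I turn to the zero of the count. So far I have counted from the separated molecules. The other zero is the complex of the two partners. Counted from the complex of the two partners the barrier in electronic energy at B3LYP-D3(BJ)/def2-SVP in the gas phase is 10.2 kcal/mol higher than counted from the separated molecules. One caution: in a basis of this size each partner borrows the other's basis functions once the two are close, which lowers the complex and the transition state by a few kcal/mol against the separated molecules (basis-set superposition).

I return to the main setting and commit to the complex as the zero. It yields a barrier that comes to 22.3 kcal/mol in electronic energy above the complex of the two partners at ωB97M-V/def2-TZVP//B3LYP-D3(BJ)/def2-SVP in the gas phase. The same zero in free energy yields a barrier that comes to 24.9 kcal/mol in free energy (harmonic, 1 M) above the complex of the two partners at ωB97M-V/def2-TZVP//B3LYP-D3(BJ)/def2-SVP in the gas phase.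

Last, I ask where the step leads. The step ends at a reaction energy of -60.5 kcal/mol in electronic energy between the separate, relaxed molecules of the two sides at ωB97M-V/def2-TZVP//B3LYP-D3(BJ)/def2-SVP in the gas phase. The blind forecast of -40.0 kcal/mol for the reaction energy in electronic energy between the separate, relaxed molecules of the two sides at ωB97M-V/def2-TZVP//B3LYP-D3(BJ)/def2-SVP in the gas phase proved 20.5 kcal/mol too high. The path has a reaction energy of -53.7 kcal/mol in electronic energy between the minima at the two ends of the path at ωB97M-V/def2-TZVP//B3LYP-D3(BJ)/def2-SVP in the gas phase. The geometry method gives a reaction energy of -49.8 kcal/mol in electronic energy between the minima at the two ends of the path at B3LYP-D3(BJ)/def2-SVP in the gas phase.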